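A: The forecaster saw the structures, the bonds that change, the level and the medium, and it saw no number from the calculation. The step as drawn is `C[C:5](CC(F)F)([CH3:2])[N+:3](C)(C)[O-:4]>>C[C:5](CC(F)F)=[CH2:2].C[N:3](C)[OH:4]`.

A: As drawn, from left to right, this step is a Cope elimination.

B: Read the left side for me. What hangs on C5?

A: C5 carries a methyl group, the methyl carbon C2 that holds H2, a methylene that leads on to a difluoromethyl end, and N3. N3 bears two methyl groups and O4, with a formal plus on N3 and a formal minus on O4.

B: And what does the drawing change?

A: H2-O4 forms, H2-C2 breaks and C5-N3 breaks, while C2-C5 rises to a double bond. On the right stand an alkene with a terminal methylene and a neutral nitrogen compound in which O4 holds the former H2.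

B: What did the forecaster make of those structures?

A: The forecaster reasoned that O4 is a strong base and that H2 should pass to it easily. It judged that the heavy substitution at C5 pushes the reactant up in energy. It expected that push to ease as C5-N3 stretches. The forecaster thought the difluoromethyl group would be essentially a spectator.

B: What shape did it give the transition state?

A: The forecaster pictured a central transition state with H2 midway between C2 and O4. It expected C5-N3 and H2-C2 both to be clearly stretched there. The forecaster concluded that these arguments should fix one figure for the free energy barrier and one figure for each of those two lengths.

B: Now the calculation. What kind of point is the saddle?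

A: The optimised structure has a single imaginary frequency of 668i cm-1. Of the stretching of the three forming and breaking bonds in the imaginary mode, H2-O4 makes up 61%, and of the stretching of the three forming and breaking bonds in the imaginary mode, H2-C2 makes up 37%. Then, for the remaining bond, of the stretching of the three forming and breaking bonds in the imaginary mode, C5-N3 makes up 2%.

B: Take the hydrogen on carbon. What length does it have?

A: The path starts with H2-C2 at 1.10 Å at the reactant end of the path and reaches H2-C2 at 1.27 Å at the transition state. The forecast of 1.33 Å for H2-C2 is 0.06 Å longer than the calculated value and counts as a hit.

B: And the bond to nitrogen?

A: The same two points have C5-N3 at 1.60 Å at the reactant end of the path and C5-N3 at 2.22 Å at the transition state. Staying with this bond, the forecast of 2.05 Å for C5-N3 is 0.17 Å shorter than the calculated value.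

B: What about the oxygen side of the hydrogen?

A: There the saddle point has H2-O4 at 1.34 Å, and the path ends with H2-O4 at 0.97 Å at the product end of the path. Across C2 and C5, the four atoms span an angle H2-C2-C5-N3 of -1° at the transition state.

B: Lengths are one measure. What about the bonding?

A: Bond orders are Wiberg bond orders in the IAO basis and charges are IAO charges, at B3LYP-D3(BJ)/def2-SVP.

B: So what stands at the saddle point?

A: The calculation has H2-O4 with a bond order of 0.35 at the transition state, H2-C2 with a bond order of 0.55 and C5-N3 with a bond order of 0.35. Beside them stands C2-C5 with a bond order of 1.29. Put directly, the bond order of H2-C2 at the transition state, 0.55, is larger than that of C5-N3, 0.35.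

B: And as progress along each bond?

A: H2-O4 stands at 41% of its change in bond order at the transition state, and H2-C2 stands at 43% of its change in bond order. H2-C2 and H2-O4 are about equally far along at the transition state. C5-N3 stands at 58% of its change in bond order at the transition state. The three forming and breaking bonds have made 47% of their change in bond order on average. As to the look of the saddle point, the blind forecast that the transition state would be central holds: the transition state is central.

B: Where does the charge go on the way there?

A: The oxygen runs from -0.70 e on O4 at the reactant end of the path to -0.50 e on O4 at the transition state. The nitrogen runs from 0.27 e on N3 at the reactant end of the path to 0.10 e on N3 at the transition state. The migrating hydrogen runs from 0.16 e on H2 at the reactant end of the path to 0.23 e on H2 at the transition state.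

B: That leaves the energies.

A: Unless something else is named, an energy here is a free energy (low modes after Grimme, 1 M) at ωB97M-V/def2-TZVP on geometries from B3LYP-D3(BJ)/def2-SVP in the gas phase and a barrier is counted from the reactant at its lowest located minimum. The two ends of the step differ by a -11.5 kcal/mol reaction energy at ωB97M-V/def2-TZVP//B3LYP-D3(BJ)/def2-SVP in the gas phase, in free energy (low modes after Grimme, 1 M), between the separate, relaxed molecules of the two sides.

B: What does a surrounding medium do to the climb?

A: The barrier, counted from the reactant at its lowest located minimum, rises by 1.1 kcal/mol on the way from the gas phase into the SMD (solvation model based on density) continuum model of toluene, at B3LYP-D3(BJ)/def2-SVP, in electronic energy. Likewise, the barrier, counted from the reactant at its lowest located minimum, rises by 3.0 kcal/mol on the way from the gas phase into the SMD (solvation model based on density) continuum model of acetonitrile, at B3LYP-D3(BJ)/def2-SVP, in electronic energy.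

B: And the height itself, in the gas phase?

A: On the geometries optimised at B3LYP-D3(BJ)/def2-SVP, the saddle point's and those of the minima on both sides, the barrier in free energy (low modes after Grimme, 1 M) above the reactant at its lowest located minimum in the gas phase comes to 12.7 kcal/mol at B3LYP-D3(BJ)/def2-SVP, 14.4 kcal/mol at B3LYP/6-31G(d), 15.9 kcal/mol at B3LYP-D3(BJ)/6-31G(d), 24.5 kcal/mol at M06-2X/6-31G(d) and 22.6 kcal/mol at ωB97M-V/def2-TZVP. The blind forecast of 27.0 kcal/mol for the barrier in free energy (low modes after Grimme, 1 M) above the reactant at its lowest located minimum at ωB97M-V/def2-TZVP//B3LYP-D3(BJ)/def2-SVP in the gas phase lies 4.4 kcal/mol over the calculated value.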